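As drawn, `[CH:7]#[N+:6][CH2-:9].Fc1ccccc1C[C:1]#[CH:5]>>Fc1ccccc1C[C:1]1=[CH:5][CH:7]=[N:6][CH2:9]1` brings two partners together. In the alkyne `[CH:5]#[C:1]Cc1ccccc1F`, C5 bears a hydrogen and C1 bears a methylene group, which links the triple bond to a fluorophenyl ring. In `[CH:7]#[N+:6][CH2-:9]`, C7 bears one hydrogen, N6 carries the formal positive charge, and C9, a methylene end, carries the formal negative charge. Two bonds form, C7-C5 and C9-C1. The product `Fc1ccccc1CC1=CC=NC1` holds a five-membered ring. The step drawn here, read from left to right, is a 1,3-dipolar cycloaddition of a nitrile ylide to an alkyne.

From the structures alone, one would expect a reactive partner in the ylide. The forecaster judged the frontier orbital gap to the simple alkyne to be small. It assumed the alkyne to be essentially unactivated. The forecaster reasoned that the saturated carbon would leave the fluorophenyl ring only a mild inductive pull. It expected an early transition state and a low barrier. For the overall change, the forecaster reasoned that a triple bond and a charge-separated dipole would give way to two new carbon-carbon sigma bonds. It expected this exchange of bonds to make the step strongly exothermic.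

For the energies that answer these questions, unless something else is named, an energy here is an electronic energy at ωB97M-V/def2-TZVP on geometries from B3LYP-D3(BJ)/def2-SVP in the gas phase and a barrier is counted from the complex of the two partners. The saddle point of this step stands at a 13.0 kcal/mol barrier at ωB97M-V/def2-TZVP//B3LYP-D3(BJ)/def2-SVP in the gas phase, in electronic energy, above the complex of the two partners. The blind forecast of 9.0 kcal/mol for the barrier in electronic energy above the complex of the two partners at ωB97M-V/def2-TZVP//B3LYP-D3(BJ)/def2-SVP in the gas phase turned out 4.0 kcal/mol too low.

That barrier is a bare electronic energy, and other kinds of energy can be quoted for the same saddle point. The first correction yields a 13.3 kcal/mol barrier at ωB97M-V/def2-TZVP//B3LYP-D3(BJ)/def2-SVP in the gas phase, in electronic energy with zero-point energy, above the complex of the two partners. The enthalpy of activation is the enthalpy difference between the saddle point and the starting complex, with zero-point and thermal vibrational energy included. For this saddle point, the calculation gives a 12.3 kcal/mol barrier at ωB97M-V/def2-TZVP//B3LYP-D3(BJ)/def2-SVP in the gas phase, in enthalpy, above the complex of the two partners. Free energy comes next, with a 15.4 kcal/mol barrier at ωB97M-V/def2-TZVP//B3LYP-D3(BJ)/def2-SVP in the gas phase, in free energy (harmonic, 1 atm), above the complex of the two partners. A different treatment of the low modes yields a 14.7 kcal/mol barrier at ωB97M-V/def2-TZVP//B3LYP-D3(BJ)/def2-SVP in the gas phase, in free energy (low modes after Grimme, 1 atm), above the complex of the two partners. Changing the standard state then gives a 15.4 kcal/mol barrier at ωB97M-V/def2-TZVP//B3LYP-D3(BJ)/def2-SVP in the gas phase, in free energy (harmonic, 1 M), above the complex of the two partners. With the low modes treated, that change gives a 14.7 kcal/mol barrier at ωB97M-V/def2-TZVP//B3LYP-D3(BJ)/def2-SVP in the gas phase, in free energy (low modes after Grimme, 1 M), above the complex of the two partners.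

The same geometries also serve for a comparison of levels. The barrier in electronic energy above the complex of the two partners in the gas phase, always with the saddle point and the minima on both sides as optimised at B3LYP-D3(BJ)/def2-SVP, comes to 11.6 kcal/mol at B3LYP-D3(BJ)/def2-SVP, 11.9 kcal/mol at M06-2X/6-31G(d), 10.3 kcal/mol at PBE0-D3(BJ)/def2-SVP, 10.5 kcal/mol at PBE0-D3(BJ)/def2-TZVP and 13.0 kcal/mol at ωB97M-V/def2-TZVP. One at a time, set against B3LYP-D3(BJ)/def2-SVP, M06-2X/6-31G(d)//B3LYP-D3(BJ)/def2-SVP moves the barrier, counted from the complex of the two partners, by 0.3 kcal/mol: the two values count as about the same; both barriers are in electronic energy in the gas phase. Next, set against B3LYP-D3(BJ)/def2-SVP, PBE0-D3(BJ)/def2-SVP//B3LYP-D3(BJ)/def2-SVP lowers the barrier, counted from the complex of the two partners, by 1.3 kcal/mol; both barriers are in electronic energy in the gas phase. Finally, set against B3LYP-D3(BJ)/def2-SVP, PBE0-D3(BJ)/def2-TZVP//B3LYP-D3(BJ)/def2-SVP lowers the barrier, counted from the complex of the two partners, by 1.1 kcal/mol; both barriers are in electronic energy in the gas phase.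

The step ends in the ring product. The path shows a reaction energy of -88.6 kcal/mol at B3LYP-D3(BJ)/def2-SVP in the gas phase, in electronic energy, between the minima at the two ends of the path. The step has a reaction energy of -92.4 kcal/mol at ωB97M-V/def2-TZVP//B3LYP-D3(BJ)/def2-SVP in the gas phase, in electronic energy, between the minima at the two ends of the path. The blind forecast of -68.0 kcal/mol for the reaction energy in electronic energy between the minima at the two ends of the path at ωB97M-V/def2-TZVP//B3LYP-D3(BJ)/def2-SVP in the gas phase turned out 24.4 kcal/mol too high.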